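`[CH2:5]=[CH:8][CH:3]=[CH2:2].FC[CH:1]=[O:6]>>FC[C@@H:1]1[CH2:5][CH:8]=[CH:3][CH2:2][O:6]1`

`CS(=O)(=O)/[CH:2]=[CH:3]/[CH:8]=[CH2:5].FC[CH:1]=[O:6]>>CS(=O)(=O)[C@H:2]1[CH:3]=[CH:8][CH2:5][C@@H:1](CF)[O:6]1`

Taken from left to right as drawn, each of the two reactions is a hetero-Diels-Alder reaction of a diene with a heterodienophile.

In both reactions the left-hand side holds the same heterodienophile, fluoroacetaldehyde, whose C1 carries the fluoromethyl group and is double-bonded to O6. Beside it stands a chain of four carbons, C5, C8, C3 and C2, with double bonds C5-C8 and C3-C2. In the hydrogen member this chain is butadiene; in the methylsulfonyl member it is the same diene with a methylsulfonyl group on C2. The right-hand side of each reaction is one molecule, a six-membered ring of O6, C1, C5, C8, C3 and C2. That ring has two bonds that the left-hand side has not: C5-C1 and C2-O6. The double bonds C5-C8, C3-C2 and C1-O6 are gone: each drops to a single bond, and C8-C3 rises to a double bond, the only one in the ring. The two members differ in one group, the one on C2: a hydrogen in the hydrogen member, a methylsulfonyl group, attached through sulfur, in the methylsulfonyl member. On the left-hand side this group sits on C2, an end of the diene; on the right-hand side it sits on C2 as a ring carbon bonded to O6 and C3. On both sides it stands directly on an atom whose bonds change.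

Lower means further towards the negative; at 1.0 kcal/mol or less apart, two reaction energies are too close to call; either member's reaction energy is a difference between the separate, relaxed molecules of the two sides: right-hand side less left-hand side; the reaction energies compared are electronic ones, for the gas phase; structures are not part of the comparison: reactants and products are those optimised at B3LYP-D3(BJ)/def2-SVP for both levels. Taken at B3LYP-D3(BJ)/def2-SVP, the reaction energy is -30.0 kcal/mol in the hydrogen member's case and -34.9 kcal/mol in the methylsulfonyl member's; the methylsulfonyl member's reaction energy is the lower of the two, by 4.9 kcal/mol. The hydrogen member's reaction energy at B3LYP-D3(BJ)/def2-TZVP amounts to -22.6 kcal/mol, the methylsulfonyl member's to -23.4 kcal/mol: too close to call, the difference being 0.8 kcal/mol. Subtracting the hydrogen member's reaction energy from the methylsulfonyl member's gives the energy of a formal exchange: the methylsulfonyl member's reaction forwards, the hydrogen member's backwards. As the level changes, the hydrogen member's reaction energy shifts by +7.4 kcal/mol, the methylsulfonyl member's by +11.5 kcal/mol; the difference between the two changes by 4.1 kcal/mol, from -4.9 kcal/mol to -0.8 kcal/mol. In this class, where 1,499 pairs of 1,358 reactions are counted, this change of level shifts a reaction energy by 7.2 kcal/mol and the difference within a pair by 0.5 kcal/mol, median sizes; in eight pairs out of ten the difference changes by at most 1.1 kcal/mol; for the 1,075 pairs that can be ranked at B3LYP-D3(BJ)/def2-SVP, the ranking at B3LYP-D3(BJ)/def2-TZVP is the same in 990, reversed in 3 and too close to call in 82; this pair was itself counted for the class. In the case of one more pair from this class, no correction is applied: the difference at B3LYP-D3(BJ)/def2-SVP is taken over at B3LYP-D3(BJ)/def2-TZVP, and eight times out of ten that misses by 1.1 kcal/mol or less; of the 1,075 ranked pairs the ranking survives in 990; a difference changes by 0.5 kcal/mol in the median, a reaction energy on its own shifts by 7.2 kcal/mol: at least twice as much; the accuracy of either level is not what these counts test. The rule, applied to this pair, misses by 4.1 kcal/mol, outside the 1.1 kcal/mol allowed; the methylsulfonyl member lies lower at B3LYP-D3(BJ)/def2-SVP, while at B3LYP-D3(BJ)/def2-TZVP no lower member can be named.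

How often such an estimate holds was counted on some computed cases of the class; for further cases it may hold less often.

The reaction energies are better taken from ωB97M-V/def2-TZVP, which on the same geometries gives -29.8 kcal/mol for the hydrogen member and -30.1 kcal/mol for the methylsulfonyl member.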